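At the reactant end of the path stand two separate molecules, and the step as drawn is `COC(=O)[N-:3][N+:7](C)=[CH2:1].c1cc([C:2]#[CH:8])ccn1>>COC(=O)[N:3]1[N:7](C)[CH2:1][CH:8]=[C:2]1c1ccncc1`. One molecule, `[CH2:1]=[N+:7](C)[N-:3]C(=O)OC`, holds a chain of three atoms, C1, N7 and N3. C1 is a methylene carbon joined by a double bond to N7. N7 bears a methyl group and a formal positive charge. N3, bonded to N7, bears a formal negative charge and a methoxycarbonyl group. The other molecule, `[CH:8]#[C:2]c1ccncc1`, is a terminal alkyne on a pyridine ring: C8 carries a hydrogen, C2 is bonded to the ring carbon opposite the ring nitrogen, and C8-C2 is a triple bond.

Comparing the two sides of the drawing shows what has to change. Two bonds form, C1-C8 and N3-C2. C1 thus ends on the hydrogen-bearing alkyne carbon, and N3 on the carbon that bears the pyridine ring. C1-N7 drops to a single bond, C8-C2 is a double bond in the drawn product, and both formal charges are gone. The product as drawn holds a new five-membered ring with two adjacent nitrogens. In that ring N3 keeps the methoxycarbonyl group, N7 the methyl group and C2 the pyridine ring.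

As drawn, from left to right, this step is a 1,3-dipolar cycloaddition of an azomethine imine to an alkyne. The charges are IAO charges and the bond orders are of Wiberg's kind, in the IAO basis. The level is B3LYP-D3(BJ)/def2-SVP in the gas phase and the energies are given in electronic energy, unless something else is named; a barrier is counted from the complex of the two partners.

The atom pairs to look at are C1 with C8 and N3 with C2. 25% into the stretch of the path in which the bonds change, the electronic energy at B3LYP-D3(BJ)/def2-SVP in the gas phase stands at 7.8 kcal/mol above the complex of the two partners; C1-C8 is 2.21 Å long (bond order 0.29), N3-C2 is 2.54 Å long (0.14). Where does the transition state lie? The transition state lies at 28% of the stretch of the path in which the bonds change. How high does it stand? The calculation gives a 7.9 kcal/mol barrier in electronic energy above the complex of the two partners at B3LYP-D3(BJ)/def2-SVP in the gas phase. Beside it stands a 12.2 kcal/mol barrier in electronic energy above the complex of the two partners at ωB97M-V/def2-TZVP//B3LYP-D3(BJ)/def2-SVP in the gas phase. How far have the bond changes come at this saddle point? Judged by how far the bond changes have come at the transition state, 24% on average (under 40% early, over 60% late), the transition state is early; the per cent of the stretch says where it lies on the way, which is another measure. Do C1-C8 and N3-C2 change together, or one after the other? Along the path C1-C8 changes before N3-C2.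

Next in view are N3 and C2, which share a single bond in the drawn product, and C1 and C8, joined the same way. 51% into the stretch of the path in which the bonds change, the electronic energy at B3LYP-D3(BJ)/def2-SVP in the gas phase stands at 1.7 kcal/mol below the complex of the two partners; C1-C8 is 1.71 Å long (bond order 0.80), N3-C2 is 2.35 Å long (0.33). At 51% of that stretch the path is not yet at its end: the energy there lies 55.5 kcal/mol above the minimum at the product end of the path. The step as a whole comes with a -57.2 kcal/mol reaction energy in electronic energy between the minima at the two ends of the path at B3LYP-D3(BJ)/def2-SVP in the gas phase.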